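In `C[C:2](=O)[NH:6]O[C:5](N)=[O:3]>>C[C:2](=O)[O:3][C@:5]1(N)O[NH:6]1`, which bonds have to be made and broken, and between which labelled atoms? The bonds that change in this step: a carbon-nitrogen bond forms, a carbon-oxygen bond forms, a carbon-nitrogen bond breaks and a carbon-oxygen double bond becomes a single bond; the members of its class, steps that start from one molecule, drawn from two public data sets and recomputed here, share this pattern. In the steps of one class the same bonds change and the same ones share an atom; the members have at most 9 non-hydrogen atoms.

What does the starting molecule hold at these atoms? C2 is a carbonyl carbon that bears a methyl group and a doubly bonded oxygen, and it is bonded to N6: this is an acetyl group on nitrogen. N6 bears one hydrogen and an unlabelled oxygen atom. That oxygen links N6 to C5. C5 is the carbonyl carbon of a carbamoyl group: it bears an amino group, and O3 is its doubly bonded oxygen.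

Which atoms become joined? N6 and C5 are linked through the unlabelled oxygen in the starting molecule, and N6-C5 forms as a direct bond between them. C2-O3 forms, N6-C2 breaks, and C5-O3 drops to a single bond, in the same step. At the saddle point the reacting atoms N6, C5, O3 and C2 form a ring of four atoms.

What is new in the product `C[C:2](=O)[O:3][C@@:5]1(N)[NH:6]O1`? It holds a three-membered ring of C5, N6 and the unlabelled oxygen. C5 now bears four single bonds: two in the ring, one to the amino group and one to O3. O3 is an ester oxygen between C5 and the acetyl carbon C2.

One level throughout, B3LYP-D3(BJ)/def2-SVP, gas phase, geometries and harmonic frequencies included; in this class one molecule passes through the saddle point; each barrier is taken from the minimum at the reactant end of the path. The energy that vibrations keep at absolute zero, the zero-point energy, differs between starting point and saddle point: that difference is added to the electronic barrier. This step's barrier is 74.8 kcal/mol in electronic energy and 72.9 kcal/mol with zero-point energy: a correction of -1.9 kcal/mol. Four in five of 104 counted steps of the class show a correction from -3.2 kcal/mol to -0.8 kcal/mol, median -1.8 kcal/mol; this step's correction lies inside that range. With 1.8 kcal/mol taken off, the electronic barrier met the barrier with zero-point energy within 1.4 kcal/mol in at least four of five counted steps; the same serves for a further step of the class. Tried on this step: 74.8 kcal/mol with 1.8 kcal/mol taken off comes to 73.0 kcal/mol; the calculation gives 72.9 kcal/mol: 0.1 kcal/mol off, inside the margin.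

How often such an estimate holds was counted on some computed cases of the class; for further cases it may hold less often.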